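Question: which bonds change in `COC[C@@]1(C(=O)OC)C[C@H:8]2[N:4]=[N:6][C@@H:3]1[CH:1]=[N:7]2>>COC[C@@]1(C(=O)OC)C[CH:8]=[N:7][CH:1]=[CH:3]1.[N:6]#[N:4]`, and what does the barrier of this step come to?

The bonds to break are C3-N6 and N4-C8; none is drawn as forming between atoms that were apart. As drawn, from left to right, this step is a retro-Diels-Alder loss of dinitrogen from the bicyclic adduct of an azine and an alkene.

The reactant `COC[C@@]1(C(=O)OC)C[C@@H:8]2[N:7]=[CH:1][C@H:3]1[N:6]=[N:4]2` is a bicycle with two bridgehead carbons, C3 and C8, each bearing one hydrogen. Three bridges of two atoms join them. One is N6 and N4, linked by a double bond, with N6 on C3 and N4 on C8. The second is C1 and N7, also linked by a double bond, with C1 on C3 and N7 on C8. The third is a methylene group on C8 and a quaternary carbon on C3, and that carbon bears a methyl ester group and a methoxymethyl group. Any two bridges make a six-membered ring, and no atom carries a formal charge.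

With C3-N6 and N4-C8 gone, N6 and N4 leave as dinitrogen, `[N:6]#[N:4]`, and N6-N4 rises to a triple bond. The remaining molecule, `COC[C@]1(C(=O)OC)[CH:3]=[CH:1][N:7]=[CH:8]C1`, is a single six-membered ring holding one nitrogen, N7. In it N7-C1 drops to a single bond, while C3-C1 and C8-N7 each rise to a double bond. C3 now bears its hydrogen, C1 and the quaternary carbon; C8 bears its hydrogen, N7 and the methylene group.

Geometries from B3LYP-D3(BJ)/def2-SVP; on them electronic energies in the gas phase, barriers from the reactant at its lowest located minimum. Between M06-2X/def2-TZVP and ωB97M-V/def2-TZVP this step's barrier moves by +1.8 kcal/mol: from 12.5 kcal/mol to 14.3 kcal/mol. In its class, 376 steps computed alike, the same change comes to +1.3 kcal/mol in the median and to between +1.2 kcal/mol and +1.5 kcal/mol in eight of ten: this step lies over the upper end of that span. With the median of the class added, the barrier at M06-2X/def2-TZVP met the one at ωB97M-V/def2-TZVP within 0.2 kcal/mol in eight of ten or more of the counted steps; the same sum and allowance serve for a next step computed alike. Taken as it is, this step's barrier at M06-2X/def2-TZVP misses the one at ωB97M-V/def2-TZVP by 1.8 kcal/mol; with the median added the sum reads 13.8 kcal/mol and misses by 0.5 kcal/mol: outside the allowance. This step is one of the 376 steps counted.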